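Begin with the bonds that change, read off the drawing: `C/[CH:6]=[N:5]/[CH:4](C)C>>C[C-:6]=[N+:5]=[C:4](C)C.[H][H]`. The starting molecule is an imine with a methyl group and a hydrogen on the imine carbon and an isopropyl group on nitrogen. C6-H6 breaks, C4-H4 breaks and H6-H4 forms, so dihydrogen leaves. The other product is drawn with a formal negative charge on carbon and a formal positive charge on nitrogen, which now carries two double bonds.

For the end with dihydrogen, where the path ends, the product molecules lie side by side in one complex.

Bond by bond, the Wiberg order (IAO basis, at B3LYP-D3(BJ)/def2-SVP) at the reactant end of the path, then at the transition state, then at the product end: H6-H4 0.01, 0.67, 0.98; C6-H6 0.92, 0.28, 0.01; C4-H4 0.92, 0.24, 0.00; C4-N5 1.00, 1.36, 1.59.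

C4-H4 is the bond from the isopropyl carbon, the one with two methyl groups, to its only hydrogen. The transition state has a single imaginary frequency of 701i cm-1; of the stretching of the three forming and breaking bonds in that mode C4-H4 makes up the largest share, 53%.

In e, and once more in the order reactant end of the path, transition state, product end, the named atoms bear these IAO charges, at B3LYP-D3(BJ)/def2-SVP: C6 0.04, 0.01, -0.09; H6 0.08, 0.00, 0.02; H4 0.09, -0.08, -0.03; C4 0.03, 0.10, 0.06; N5 -0.28, -0.13, -0.03.

H4 is the hydrogen that starts on the isopropyl carbon and ends in dihydrogen; in the calculation, the largest shift toward negative charge among the named atoms on the way to the transition state is H4's: 0.17 e.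

N5 is the imine nitrogen, sitting between the two carbons that give up a hydrogen. It is bonded to C4, which places it next to the C4-H4 bond. For this nitrogen, the largest shift toward positive charge among the named atoms on the way to the transition state is N5's: 0.15 e.

Most of the shift in charge on the named atoms is done by the transition state.

For the departure of dihydrogen from the two carbons either side of N5, the calculation finds a 77.4 kcal/mol barrier in electronic energy above the minimum at the reactant end of the path at ωB97M-V/def2-TZVP//B3LYP-D3(BJ)/def2-SVP in the gas phase.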